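The forecaster could see the structures and the bonds that change, and it could see no number of the calculation. The reaction as drawn is `COC/[N:3]=[CH:8]/[C:5](C)=[C:2](C)[CH3:6]>>COC[NH:3]/[CH:8]=[C:5](/C)[C:2](C)=[CH2:6]`. In the reactant, N3 carries a methoxymethyl group and is doubly bonded to C8. C8 is joined by a single bond to C5, C5 is doubly bonded to C2, and C2 bears the methyl carbon C6 with its hydrogen H6. C5 and C2 each carry a further methyl group. Read across the arrow, H6-C6 breaks and H6-N3 forms, while C6-C2 rises to a double bond, C2-C5 drops to a single bond, C5-C8 rises to a double bond and C8-N3 drops to a single bond. As drawn, from left to right, this step is a [1,5] sigmatropic shift of hydrogen from a methyl group, cis to the imine carbon and facing the lone pair of nitrogen, to the nitrogen of a 1-azadiene, giving a dienamine.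

From these structures the forecaster pictured the hydrogen passing from C6 to N3 across a cyclic arrangement of the chain C6, C2, C5, C8 and N3. The forecaster reasoned that the main cost would be a strong carbon-hydrogen bond that would have to be partly broken while the new bond would be only partly made. The forecaster thought that the atoms of the chain would also have to flatten and bend to reach that cyclic arrangement. It argued that the imine nitrogen would lower the cost somewhat, since it should be the more basic site and its lone pair should develop as the hydrogen approached. The forecaster judged that a product with the nitrogen lone pair conjugated to the diene would ease the step; it reasoned that giving up a tetrasubstituted alkene for a terminal methylene and an imine for an enamine would work the other way. The forecaster concluded that these opposing costs would fix the barrier at a single estimate. For the geometry, the forecaster expected the hydrogen to stand roughly midway between C6 and N3 at the transition state, and it judged that transition state to be central. The forecaster reasoned that both bonds to H6 would be stretched. It guessed a separate length for each of them, with H6-N3 the shorter, since the equilibrium nitrogen-hydrogen bond would be shorter too.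

Now the energies: energies are given in enthalpy at ωB97M-V/def2-TZVP//B3LYP-D3(BJ)/def2-SVP in the gas phase and a barrier is counted from the reactant at its lowest located minimum, unless something else is named. The climb from the reactant to the saddle point comes out in the calculation as a 26.5 kcal/mol barrier at ωB97M-V/def2-TZVP//B3LYP-D3(BJ)/def2-SVP in the gas phase, in enthalpy, above the reactant at its lowest located minimum. The blind forecast of 31.0 kcal/mol for the barrier in enthalpy above the reactant at its lowest located minimum at ωB97M-V/def2-TZVP//B3LYP-D3(BJ)/def2-SVP in the gas phase lies 4.5 kcal/mol over the calculated value. For the whole step the calculation gives a 2.8 kcal/mol reaction energy at ωB97M-V/def2-TZVP//B3LYP-D3(BJ)/def2-SVP in the gas phase, in enthalpy, between the reactant and the product, each at its lowest located minimum.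

Attention now moves to the two bonds at H6. The path opens with H6-C6 at 1.09 Å at the reactant end of the path. The optimised transition state has H6-C6 at 1.38 Å at the transition state. The forecast of 1.40 Å for H6-C6 is 0.02 Å longer than the calculated value and counts as a hit. On the nitrogen side, the same structure has H6-N3 at 1.33 Å. The forecast of 1.33 Å for H6-N3 is exactly the calculated value and counts as a hit. At the close of the path stands H6-N3 at 1.02 Å at the product end of the path.

By bond order is meant the Wiberg bond order in the IAO basis, by charge the IAO charge, at B3LYP-D3(BJ)/def2-SVP. In these terms the transition state carries a bond order of 0.46 for H6-C6 at the transition state and a bond order of 0.43 for H6-N3. The chain shows a bond order of 1.32 for C6-C2 and a bond order of 1.35 for C5-C8. Its remaining two bonds have a bond order of 1.41 for C2-C5 and a bond order of 1.49 for C8-N3. The charges of the three atoms in the transfer are best read beside their reactant values. H6 bears 0.16 e on H6 at the reactant end of the path and 0.21 e on H6 at the transition state. C6 bears -0.40 e on C6 at the reactant end of the path and -0.45 e on C6 at the transition state. N3 bears -0.30 e on N3 at the reactant end of the path and -0.31 e on N3 at the transition state.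

How far has the transfer come at the saddle point? Along the path the bonds change in one stage. H6-N3 has made 47% of its change in bond order at the transition state, and H6-C6 has made 51% of its change in bond order. On average the two forming and breaking bonds stand at 49% of their change in bond order. The blind forecast that the transition state would be central holds: this is a central transition state.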